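`C[C:7](C)=[CH2:4].C=[CH:1][N:8](C)C`

The alkene carbon C7 of `C[C:7](C)=[CH2:4]` bears two methyl groups, and its partner in the double bond, C4, is a bare methylene end. In `C=[CH:1][N:8](C)C` the vinyl carbon C1 bears the nitrogen N8, which carries two methyl groups of its own. The other end of that vinyl group is a plain methylene, and the vinyl double bond is drawn on both sides of the reaction. The reaction as drawn is `C[C:7](C)=[CH2:4].C=[CH:1][N:8](C)C>>C=[CH:1][C:7](C)(C)[CH2:4][N:8](C)C`. Reading the two sides against each other, C1-C7 forms, N8-C4 forms, N8-C1 breaks, and C7-C4 drops to a single bond. The vinyl group thus passes from the nitrogen to C7, which ends up with four carbon neighbours, while the nitrogen ends up on C4. At the transition state C1, C7, C4 and N8 form a ring of four atoms.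

From these structures the forecaster expected a high barrier. It reasoned that a thermal exchange of this kind through a single transition state would be orbitally awkward. It reasoned that N8-C1 would have to break under no strong push because the nitrogen lone pair would be conjugated into the double bond. The forecaster thought that C7 would be the more electron-rich end of its alkene because of the two methyl groups, but was probably mistaken, since those groups push the π electrons toward C4. It argued that C1 would gain positive character as N8-C1 stretched. C1 and C7 should therefore approach each other at the outset. C1-C7 was accordingly expected to change before N8-C4, and the nitrogen would swing over to C4 only then. The forecaster judged that the two methyl groups on C7 would push the transition state toward the product side. The transition state should thus be late. The nitrogen transfer was expected to trail the new carbon-carbon bond, and the forecaster reasoned that the descent from the transition state would pass through a stretched region. The path should therefore run in two stages.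

The path itself comes next. Throughout, barriers are counted from the complex of the two partners; unless something else is named they are given in electronic energy, in the gas phase, at B3LYP-D3(BJ)/def2-SVP. The bond orders are of Wiberg's kind, in the IAO basis. Where do the three bonds C1-C7, N8-C4 and N8-C1 stand near the start of the stretch in which they change? At 4% of the stretch of the path in which the bonds change the electronic energy at B3LYP-D3(BJ)/def2-SVP in the gas phase is 30.8 kcal/mol above the complex of the two partners, with C1-C7 at 2.56 Å (bond order 0.02), N8-C4 at 2.21 Å (0.07), N8-C1 at 1.40 Å (1.06).

How high is the summit of this path? The saddle point carries a barrier in electronic energy above the complex of the two partners at B3LYP-D3(BJ)/def2-SVP in the gas phase that comes to 66.0 kcal/mol. Beside it stands a barrier in electronic energy above the complex of the two partners at ωB97M-V/def2-TZVP//B3LYP-D3(BJ)/def2-SVP in the gas phase that comes to 67.5 kcal/mol. For the height of the climb, the blind forecast of 54.0 kcal/mol for the barrier in electronic energy above the complex of the two partners at B3LYP-D3(BJ)/def2-SVP in the gas phase lies 12.0 kcal/mol under the calculated value.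

Where does the summit lie along the path? The transition state lies at 40% of the stretch of the path in which the bonds change. The molecule at that place is the next thing to inspect, with the same three bonds in view. At 40% of the stretch of the path in which the bonds change the electronic energy at B3LYP-D3(BJ)/def2-SVP in the gas phase is 66.0 kcal/mol above the complex of the two partners, with C1-C7 at 2.12 Å (bond order 0.37), N8-C4 at 1.70 Å (0.67), N8-C1 at 1.52 Å (0.88). Of the new bond to nitrogen and the old one, N8-C4 is further along than N8-C1 at the transition state. The blind forecast that the transition state would be late does not hold: judged by how far the bond changes have come, the transition state is central.

Do the bonds change together or one after the other? Each of the three bonds has its own mark on the path. N8-C4 is half changed at 33% of the stretch of the path in which the bonds change, C1-C7 is half changed at 47% of that stretch, and N8-C1 is half changed at 66% of that stretch. Along the path C1-C7 changes before N8-C1, and along the path N8-C4 changes before N8-C1. Turning to the sequence of the two bonds that form, the blind forecast that C1-C7 would change before N8-C4 along the path has the numbers leaning against it: they put N8-C4 ahead, though not by enough on every measure for a firm call.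

The last place to look lies beyond the saddle point, and the bond to watch there is N8-C1, the one that breaks. At 76% of the stretch of the path in which the bonds change the electronic energy at B3LYP-D3(BJ)/def2-SVP in the gas phase is 42.4 kcal/mol above the complex of the two partners, with C1-C7 at 1.66 Å (bond order 0.89), N8-C4 at 1.48 Å (0.96), N8-C1 at 1.82 Å (0.40). At 76% of that stretch the path is not yet at its end: the energy there lies 49.2 kcal/mol above the minimum at the product end of the path. The whole step carries a reaction energy in electronic energy between the minima at the two ends of the path at B3LYP-D3(BJ)/def2-SVP in the gas phase that comes to -6.8 kcal/mol. The blind forecast that the path would run in two stages does not hold: the path has a single stage.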